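Bonds to make and break, by their labels, on this reaction: `C[CH:1](C)[NH:7][C:2](C)(C)[NH:5]O>>C[C:2](C)=[NH:7].C[CH:1](C)[NH:5]O`. In this step, as in every member of its class, a carbon-nitrogen bond forms, two carbon-nitrogen bonds break and a carbon-nitrogen single bond becomes a double bond; the members are steps that start from one molecule, all from a public data set and recomputed here. The class takes in which changing bonds share an atom and leaves out all else in a structure; in size the members go up to 10 non-hydrogen atoms.

C1-N5 forms, C1-N7 breaks, C2-N5 breaks, and C2-N7 rises to a double bond. Four atoms react: two carbons, C1 and C2, and two nitrogens, N5 and N7. The reactant `C[CH:1](C)[NH:7][C:2](C)(C)[NH:5]O` is one open-chain molecule with two nitrogens on a single carbon. That carbon is C2: it carries two methyl groups, N7 and N5, and no hydrogen. N7 has one hydrogen and links C2 to C1. C1 carries two methyl groups and one hydrogen, which makes it an isopropyl group on N7. N5 has one hydrogen and a hydroxyl group, and the oxygen of that group has no label. Both nitrogens are drawn neutral, and both of their bonds to C2 are drawn single. At the saddle point C1, N7, C2 and N5 form a ring of four atoms. One molecule gives two. N5 now bears the isopropyl group along with its hydrogen and hydroxyl group, in the hydroxylamine `CC(C)NO`. C2 now bears its two methyl groups and a double bond to N7, which has one hydrogen, in the imine `CC(C)=N`.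

The geometries come from B3LYP-D3(BJ)/def2-SVP; the barriers, electronic energies in the gas phase, count from the minimum at the reactant end of the path. From M06-2X/def2-TZVP to ωB97M-V/def2-TZVP this step's barrier goes from 87.9 kcal/mol to 85.6 kcal/mol: by -2.3 kcal/mol. That move has a median of -1.2 kcal/mol in its class (162 steps computed alike) and runs from -1.9 kcal/mol to -0.5 kcal/mol in eight of ten: this step lies under the lower end of that span. Add the class's median to a barrier at M06-2X/def2-TZVP: in eight of ten or more of these steps the sum lay within 0.7 kcal/mol of the barrier at ωB97M-V/def2-TZVP; on a next step of the class allow for as much. For this step the sum of 87.9 kcal/mol and the median is 86.7 kcal/mol; the barrier at ωB97M-V/def2-TZVP is 85.6 kcal/mol, 1.1 kcal/mol away, outside the allowance; without the median the distance is 2.3 kcal/mol. This step belongs to the 162 steps counted.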